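Here is case A: `C([C@H]1S[C@H](c2c([n:2][n:4]([c:7]2[NH:8]C1=O)-[c:5]1[cH:1]ccc[c:6]1C)C)c1ccc(Oc2ccccc2)cc1)C`. I begin at the ethyl group. It sits on a ring carbon beside sulfur. I walk round that ring. I pass sulfur, then the carbon bearing the phenoxyphenyl group, then a pyrazole carbon. I reach C7, which is bonded to the amide nitrogen bearing H8. From C7 I step across to N4. The bond N4-C5 is the moving part, and C5 opens a benzene ring.

Next comes case B: `c1(N2CCN(CC2)C[C@@H](C)NC(c2sc3n([n:17][c:15](-[c:11]4[cH:10]ccc[c:13]4[CH3:16])[c:12]3[cH:9]2)C)=O)ncccn1`. I begin at the pyrimidine ring. It hangs on a piperazine ring. A chain with a methyl-bearing stereocentre leads to an amide. The amide carbonyl sits on a thiophene ring, and that ring shares an edge with a pyrazole. I pass the thiophene carbon bearing H9 and reach C12. From C12 I step to C15. The bond C11-C15 is the moving part.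

I lay the moving parts side by side. Both join a benzene ring to a pyrazole ring. In both, the pyrazole is fused to a further ring. Now the differences. In case A the axis leaves the pyrazole at a nitrogen, N4. In case B it leaves at a carbon, C15. In case A, C7 is bonded to the amide nitrogen. In case B, C12 is bonded to a thiophene carbon. In each the step is a biaryl-type turn through the plane. I want numbers now. OrbMol v2 (a neural network potential) produced both geometries and energies.

I take case A first. Of the four atoms beside the axis of case A, N2 is bare, C7 belongs to a fused ring, C1 bears a hydrogen and C6 bears a methyl group. Going through the plane brings C7 of case A past C1 and N2 past C6. At the outset the twist of one ring against the other of case A is about 65°, at the top 3°, at the finish about 65°. On the edge where C7 of case A faces C1, the closest contact at the top is H8···H1 at 2.11 Å. What does that passage cost? The measure is gas-phase electronic energy, from the first minimum. I find a 7.4 kcal/mol barrier for case A. Each barrier comes from one starting conformer only. The end of case A lies at 0.2 kcal/mol against the start, which counts as level.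

I pause over where my numbers come from. The potential mimics ωB97M-V in def2-TZVPD. I turn to case B. Next to the axis of case B, C12 belongs to a fused ring, N17 is bare, C13 bears a methyl group and C10 bears a hydrogen. Going through the plane brings C13 of case B past N17 and C10 past C12. At the top the twist of one ring against the other of case B comes to 0°; it is about 40° at the outset and about 35° at the finish. The torsion angle C13-C11-C15-C12 of case B measures 180° at the top. On the edge where C13 of case B faces N17, the closest contact at the top is H16···N17 at 2.55 Å. Where C10 of case B passes C12, the nearest approach is H10···H9 at 2.05 Å. At the outset the angle C11-C15-C12 of case B is 127°, at the top 128°, at the finish 127°. C11-C15 of case B moves from 1.47 Å through 1.48 Å at the top to 1.47 Å. Now I note a climb of 1.4 kcal/mol to the saddle point for case B. The end of case B lies at 0.1 kcal/mol against the start, which counts as level.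

I set the pair side by side. From case B to case A the barrier goes up by 6.0 kcal/mol. I look back along both drawings, from the ethyl group to the pyrimidine ring. These molecules differ in more than the groups beside the axis. I close my notes with one limit in mind. Each molecule has one computed transition state here, and others may exist.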